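What happens in `C/[N+:1]([O-:5])=[CH:8]/C1CC1.NC(=O)[CH:6]=[CH2:9]>>C[N:1]1[O:5][C@H:6](C(N)=O)[CH2:9][C@@H:8]1C1CC1`, and how high is the barrier?

Two bonds form, C8-C9 and O5-C6, and no bond breaks outright. C8-N1 drops to a single bond, and C9-C6 drops to a single bond. Let us read each partner in turn. On the left stands a nitrone: N1 carries a methyl group and a formal positive charge, O5 is singly bonded to N1 and carries a formal negative charge, and C8 is doubly bonded to N1 and carries one hydrogen and a cyclopropyl group. The three atoms O5, N1 and C8 make a chain, and its two ends are the atoms that take on new partners. The other partner is acrylamide: C9 is a bare methylene end, and C6 carries one hydrogen and the amide group.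

Now join the ends. O5 goes to C6, the carbon with the amide group, and C8 goes to C9, the methylene end. Walk round the product: N1, O5, C6, C9, C8, and back to N1. That makes a five-membered ring in the product, with nitrogen and oxygen side by side. The formal charges are gone from the drawn product, and N1 has three single bonds, to the methyl group, O5 and C8. C6 and C8 are stereocentres, drawn with a defined configuration. The cyclopropyl ring and the amide group are spectators: none of their bonds stands among those that change. The two new bonds form in the same step, through one saddle point of exo shape, with the amide carbonyl group s-cis to the reacting C9-C6 double bond. Its height is the next question.

Each number in a solvent rests on single points at the gas-phase geometries, in electronic energy at B3LYP-D3(BJ)/def2-SVP, and is set against the gas phase; the barrier is counted from the complex of the two partners; up to 0.5 kcal/mol counts as about the same. The calculation gives a barrier of 17.6 kcal/mol in the gas phase. In the conductor-like model acetonitrile raises the barrier by 0.8 kcal/mol and toluene raises it by 0.5 kcal/mol: the second counts as about the same as in the gas phase. In SMD acetonitrile raises the barrier by 0.6 kcal/mol and toluene raises it by 0.7 kcal/mol. C8 keeps its cyclopropyl group through the step, and C6 keeps its amide group. The conductor-like model and SMD lie within 0.5 kcal/mol of each other in the barrier, for each solvent. By charge is meant the IAO charge. The labelled atoms are N1 and O5 and C8 of the nitrone and C6 and C9 of acrylamide: C8-C9 forms, O5-C6 forms, C8-N1 drops to a single bond, and C9-C6 drops to a single bond. The labelled atoms bear 0.23 e less charge, whatever its sign, at the transition state than at the reactant end of the path. In every 100 steps computed alike whose labelled atoms bear over 0.10 e less charge, signs aside, at the transition state, acetonitrile in the conductor-like model lowers the barrier in 31, raises it in 34 and leaves it about the same in 35: this step belongs to the 34 with the higher barrier; in SMD acetonitrile raises this step's barrier.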